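The azide `Fc1cccc([N:1]=[N+:6]=[N-:9])c1` carries a fluorine-bearing aryl ring on N1. N6 stands in the middle of the three nitrogens with the formal positive charge, and N9 sits at the open end with the formal negative one. The alkene `CC(=O)O[CH:8]=[CH2:2]` carries an acetoxy group on C8, joined through its oxygen, and C2 is a bare methylene end. Each partner thus has one substituted end and one unsubstituted end, so the two can meet in two ways.

Which bonds does each way make? On the path named substituted carbon at terminal nitrogen, `Fc1cccc([N:1]=[N+:6]=[N-:9])c1.CC(=O)O[CH:8]=[CH2:2]>>CC(=O)O[C@H:8]1[N:9]=[N:6][N:1](c2cccc(F)c2)[CH2:2]1`, N1-C2 and N9-C8 form, and the product is `CC(=O)O[C@@H]1CN(c2cccc(F)c2)N=N1`. On the path named substituted carbon at substituted nitrogen, `Fc1cccc([N:1]=[N+:6]=[N-:9])c1.CC(=O)O[CH:8]=[CH2:2]>>CC(=O)O[C@H:8]1[N:1](c2cccc(F)c2)[N:6]=[N:9][CH2:2]1`, N1-C8 and N9-C2 form, and the product is `CC(=O)O[C@@H:8]1[CH2:2][N:9]=[N:6][N:1]1c1cccc(F)c1`. Each path makes two new bonds and closes a five-membered ring of three nitrogens and two carbons. In both products C2-C8 drops to a single bond, and so does N1-N6.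

What would one expect from the structures alone? The forecaster reasoned that the oxygen on C8 would push electron density onto C2. That should make C2 the nucleophilic carbon and leave C8 best able to carry positive character. The forecaster reasoned that the aryl ring would draw the negative charge of the azide toward N1 and leave N9 as the electrophilic end. The forecaster expected that the path of the substituted carbon at substituted nitrogen would have the lower barrier, with C2 against N9 and C8 against N1. The other path would force N9 onto the carbon bearing the oxygen, and it should ask N1 to bond to C2 with no electronic help. The forecaster guessed a size for the gap as well.

Unless something else is named, an energy here is an electronic energy at ωB97M-V/def2-TZVP on geometries from B3LYP-D3(BJ)/def2-SVP in the gas phase and a barrier is counted from the separated molecules. On the order of the two paths, the blind forecast that the substituted carbon at substituted nitrogen path would have the lower barrier holds: the barrier in electronic energy above the separated molecules at ωB97M-V/def2-TZVP//B3LYP-D3(BJ)/def2-SVP in the gas phase on the substituted carbon at terminal nitrogen path, 21.7 kcal/mol, is higher than that on the substituted carbon at substituted nitrogen path, 17.0 kcal/mol. The blind forecast of 4.0 kcal/mol for the gap by which the substituted carbon at substituted nitrogen path would lie below the other, both barriers taken in electronic energy above the separated molecules at ωB97M-V/def2-TZVP//B3LYP-D3(BJ)/def2-SVP in the gas phase, came out 0.7 kcal/mol too small, which counts as a hit.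

What does the calculation make of the pair? There, the barrier in electronic energy above the separated molecules at ωB97M-V/def2-TZVP//B3LYP-D3(BJ)/def2-SVP in the gas phase of the substituted carbon at terminal nitrogen path lies 4.7 kcal/mol above that of the substituted carbon at substituted nitrogen path. The substituted carbon at substituted nitrogen path is favoured over the substituted carbon at terminal nitrogen path, of the paths computed. For comparison, the barrier in electronic energy above the separated molecules at B3LYP-D3(BJ)/def2-SVP in the gas phase on the substituted carbon at terminal nitrogen path, 15.5 kcal/mol, is higher than that on the substituted carbon at substituted nitrogen path, 10.6 kcal/mol.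

What about the products? For the two rings, the reaction energy in electronic energy between the separate, relaxed molecules of the two sides at ωB97M-V/def2-TZVP//B3LYP-D3(BJ)/def2-SVP in the gas phase on the substituted carbon at substituted nitrogen path, -34.9 kcal/mol, is lower than that on the substituted carbon at terminal nitrogen path, -31.0 kcal/mol.

What do the two saddle points look like? The charges are IAO charges and the bond orders are of Wiberg's kind, in the IAO basis, at B3LYP-D3(BJ)/def2-SVP. The transition state is early in both paths. In each, the reacting atoms form a ring of five atoms. On the path that joins N1 to C2, N1-C2 at the transition state of the substituted carbon at terminal nitrogen path, 2.12 Å, and N9-C8, 2.13 Å, are about the same. On the path that joins N1 to C8, N9-C2 at the transition state of the substituted carbon at substituted nitrogen path, 2.06 Å, is shorter than N1-C8, 2.20 Å.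

Then come the charges on the two outer nitrogens at those saddle points. At N9, the charge on N9 at the transition state of the substituted carbon at terminal nitrogen path, -0.17 e, is more negative than that at the transition state of the substituted carbon at substituted nitrogen path, -0.13 e. At N1, the charge on N1 at the transition state of the substituted carbon at terminal nitrogen path, -0.16 e, is more positive than that at the transition state of the substituted carbon at substituted nitrogen path, -0.21 e.

Does the charge on N1 at the transition state go with the barrier in this pair?

In this pair the lower barrier in electronic energy above the separated molecules at ωB97M-V/def2-TZVP//B3LYP-D3(BJ)/def2-SVP in the gas phase goes with the more negative charge on N1 at the transition state.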